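How high is the barrier of this step, and is there one number to quote for it?

Let us take it patiently and begin with the drawing: `F/[CH:9]=[CH:5]/[CH:4]=[CH2:6].O=C/[CH:1]=[CH:2]/c1ccco1>>O=C[C@H:1]1[C@H:9](F)[CH:5]=[CH:4][CH2:6][C@@H:2]1c1ccco1`. Fluorine sits on C9, at one end of the four-carbon chain C9, C5, C4, C6, and the other end, C6, is a methylene end. On the second molecule a formyl group sits on C1 and a furan ring sits on C2. C6-C2 and C9-C1 are the two new bonds. C4-C5 rises to a double bond, while C5-C9, C6-C4 and C2-C1 each drop to a single bond. The product holds a six-membered ring with fluorine on C9, the formyl group on C1 and the furan ring on C2.

As drawn, from left to right, this step is a Diels-Alder reaction.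

The transition state we are asking about is exo, and the carbonyl group on C1 is s-cis.

Now think about what someone would expect from these structures alone. The forecaster reasoned that the formyl group would make its partner electron-poor. It reasoned that the furan ring would allow only moderate polarization, since conjugation would be lost as C2 pyramidalized. The forecaster thought that fluorine on C9 would lower the reactivity of the diene somewhat. It judged that joining C9 to C1 would be the less favoured orientation, and it assumed that the s-cis enal would cost a little extra. For the overall change, the forecaster reasoned that turning two pi bonds into two sigma bonds would be strongly exothermic. It expected the lost conjugation of diene and enal to temper that release, and it expected the adjacent fluorine, formyl and furan groups on the new ring to temper it too.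

Before any number, let us fix what a number means here. What follows is electronic energy at ωB97M-V/def2-TZVP on geometries from B3LYP-D3(BJ)/def2-SVP in the gas phase wherever nothing else is named, with each barrier counted from the separated molecules.

The calculation finds a barrier of 18.6 kcal/mol in electronic energy above the separated molecules at ωB97M-V/def2-TZVP//B3LYP-D3(BJ)/def2-SVP in the gas phase. The blind forecast of 23.0 kcal/mol for the barrier in electronic energy above the separated molecules at ωB97M-V/def2-TZVP//B3LYP-D3(BJ)/def2-SVP in the gas phase came out 4.4 kcal/mol too high.

Keep the same geometries and change only the level. On the geometries optimised at B3LYP-D3(BJ)/def2-SVP, the saddle point's and those of the minima on both sides, the barrier in electronic energy above the separated molecules in the gas phase comes to 12.8 kcal/mol at B3LYP-D3(BJ)/def2-SVP, 23.8 kcal/mol at B3LYP/6-31G(d), 18.8 kcal/mol at ωB97X-D/6-311+G(d,p), 15.7 kcal/mol at ωB97X-D/def2-SVP and 18.6 kcal/mol at ωB97M-V/def2-TZVP.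

Now turn to the shifts, one at a time. First, in electronic energy in the gas phase, the change from B3LYP-D3(BJ)/def2-SVP to ωB97X-D/def2-SVP//B3LYP-D3(BJ)/def2-SVP raises the barrier, counted from the separated molecules, by 2.9 kcal/mol. Next, in electronic energy in the gas phase, the change from B3LYP-D3(BJ)/def2-SVP to ωB97X-D/6-311+G(d,p)//B3LYP-D3(BJ)/def2-SVP raises the barrier, counted from the separated molecules, by 6.0 kcal/mol. Then, in electronic energy in the gas phase, the change from B3LYP-D3(BJ)/def2-SVP to B3LYP/6-31G(d)//B3LYP-D3(BJ)/def2-SVP raises the barrier, counted from the separated molecules, by 11.0 kcal/mol.

The medium is the last thing we vary. Going from the gas phase to a conductor-like polarizable continuum model of toluene at B3LYP-D3(BJ)/def2-SVP, in electronic energy, raises the barrier, counted from the separated molecules, by 1.2 kcal/mol, and going from the gas phase to the SMD (solvation model based on density) continuum model of toluene at B3LYP-D3(BJ)/def2-SVP, in electronic energy, raises the barrier, counted from the separated molecules, by 1.4 kcal/mol. Likewise, going from the gas phase to a conductor-like polarizable continuum model of acetonitrile at B3LYP-D3(BJ)/def2-SVP, in electronic energy, raises the barrier, counted from the separated molecules, by 2.4 kcal/mol, and going from the gas phase to the SMD (solvation model based on density) continuum model of acetonitrile at B3LYP-D3(BJ)/def2-SVP, in electronic energy, raises the barrier, counted from the separated molecules, by 2.0 kcal/mol.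

Finally, where does the step lead?

The step ends in a reaction energy in electronic energy between the separate, relaxed molecules of the two sides at ωB97M-V/def2-TZVP//B3LYP-D3(BJ)/def2-SVP in the gas phase that comes to -40.0 kcal/mol. The blind forecast of -36.0 kcal/mol for the reaction energy in electronic energy between the separate, relaxed molecules of the two sides at ωB97M-V/def2-TZVP//B3LYP-D3(BJ)/def2-SVP in the gas phase came out 4.0 kcal/mol too high. The path itself has a reaction energy in electronic energy between the minima at the two ends of the path at ωB97M-V/def2-TZVP//B3LYP-D3(BJ)/def2-SVP in the gas phase that comes to -38.9 kcal/mol. Its geometry level has a reaction energy in electronic energy between the minima at the two ends of the path at B3LYP-D3(BJ)/def2-SVP in the gas phase that comes to -31.7 kcal/mol.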